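`N#C[C:2]#[N+:3][O-:1].O=C[C:8](F)=[CH2:7]`

Five atoms make up the ring in which the bonds change: O1, N3 and C2 from one partner, C8 and C7 from the other. The three-atom partner is `N#C[C:2]#[N+:3][O-:1]`, where O1 carries the formal negative charge, N3 the positive one, and C2 bears a cyano group. The two-atom partner is `O=C[C:8](F)=[CH2:7]`, where C8 bears a fluorine and a formyl group and C7 is a methylene end.

What has to happen can be read from the product, `N#C[C:2]1=[N:3][O:1][CH2:7][C@:8]1(F)C=O`. C2-C8 forms, and O1-C7 forms. C2-N3 is drawn triple at the start and double in the product. C8-C7 drops to a single bond. The outcome is a five-membered ring in which C8 has become a carbon with four different neighbours.

That leaves several questions. Where do the atoms stand near the start of the stretch in which the bonds change, and what is the energy there? Where along that stretch does the transition state lie, and how high is it? Which of the two new bonds has come further at that place? Does the path show one stage or several?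

Two conventions are needed before any of this can be followed. For the energies, barriers are counted from the complex of the two partners; unless something else is named they are given in electronic energy, in the gas phase, at B3LYP-D3(BJ)/def2-SVP. For the bonding, the charges are IAO charges and the bond orders are of Wiberg's kind, in the IAO basis.

Look at the two gaps that must close, from C2 across to C8 and from O1 across to C7. 5% into the stretch of the path in which the bonds change, the electronic energy at B3LYP-D3(BJ)/def2-SVP in the gas phase stands at 10.5 kcal/mol above the complex of the two partners; C2-C8 is 2.56 Å long (bond order 0.05), O1-C7 is 2.45 Å long (0.07).

Where is the top of the path? In the calculation, the transition state comes at 35% of the stretch of the path in which the bonds change. Judged by how far the bond changes have come, the transition state is early.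

How high is that top? The path itself has a barrier in electronic energy above the complex of the two partners at B3LYP-D3(BJ)/def2-SVP in the gas phase that comes to 17.5 kcal/mol. A single-point energy on the same geometry yields a barrier in electronic energy above the complex of the two partners at ωB97M-V/def2-TZVP//B3LYP-D3(BJ)/def2-SVP in the gas phase that comes to 18.9 kcal/mol.

Which of the two new bonds has come further at the saddle point? By the computed bond orders, O1-C7 and C2-C8 are about equally far along at the transition state.

Is there a pause anywhere between the reactant end and the product end? The calculation finds that along the path the bonds change in one stage.

Where does each of the two new bonds reach its midpoint? For the carbon-carbon bond, C2-C8 is half changed at 51% of the stretch of the path in which the bonds change. For the oxygen-carbon bond, O1-C7 is half changed at 51% of that stretch.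

What remains is to look at the molecule there, again with an eye on the two closing gaps and on the energy. 51% into the stretch of the path in which the bonds change, the electronic energy at B3LYP-D3(BJ)/def2-SVP in the gas phase stands at 14.2 kcal/mol above the complex of the two partners; C2-C8 is 2.06 Å long (bond order 0.47), O1-C7 is 2.05 Å long (0.46).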